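The bonds to be made and broken carry their atom labels in the reaction `[BH3-:3][NH3+:4].CC[N:7]=[C:6](C)C>>[BH2:3][NH2:4].CC[NH:7][CH:6](C)C`. The step drawn here, read from left to right, is a transfer of two hydrogens from an amine borane to an imine. On the left stands the amine borane, in which B3 holds H3 and two other hydrogens, N4 holds H4 and two other hydrogens, and B3 and N4 are joined directly, with a formal negative charge on B3 and a formal positive charge on N4. Beside it stands the imine, whose N7 carries an ethyl group and is double-bonded to C6, and C6 carries two methyl groups. Two bonds are new on the product side, H4-N7 and H3-C6, and two are gone, H4-N4 and B3-H3. H3 passes from B3 to C6, H4 passes from N4 to N7, and C6-N7 drops to a single bond. On the right stand two neutral molecules. One is the boron-nitrogen molecule, with two hydrogens on B3 and two on N4. The other is an amine: N7 bears the former H4, the ethyl group and C6, and C6 bears the former H3 and the two methyl groups. Electronic energies in the gas phase are used throughout; each reaction energy is taken between the separate, relaxed molecules of the two sides; the two levels differ in how the energy is computed, not in the structures: the geometries are those of B3LYP-D3(BJ)/def2-SVP. The reaction energy of this step is -26.2 kcal/mol at B3LYP-D3(BJ)/def2-SVP, -25.7 kcal/mol at B3LYP-D3(BJ)/def2-TZVP; that is a shift of +0.5 kcal/mol. Among the 127 steps counted for this class, the median shift is +1.1 kcal/mol and eight of ten fall between +0.5 kcal/mol and +1.8 kcal/mol; this step, one of those counted, lies at the lower end of that span. Given a further step of the class, the reaction energy at B3LYP-D3(BJ)/def2-TZVP is estimated as the one at B3LYP-D3(BJ)/def2-SVP plus 1.1 kcal/mol, allowing 0.7 kcal/mol, as far as that span reaches from the median; the margin is on the shift between the two levels alone, not on how accurate either level is. On this step: -26.2 kcal/mol plus 1.1 kcal/mol gives -25.1 kcal/mol; the value computed at B3LYP-D3(BJ)/def2-TZVP is -25.7 kcal/mol; the difference, 0.6 kcal/mol, is inside the margin.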